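`Fc1cccc([C@@H:5]([CH3:3])[O:2][CH:7]=[O:6])c1>>Fc1cccc([CH:5]=[CH2:3])c1.[O:2]=[CH:7][OH:6]`

`Fc1ccccc1[C@@H:5]([CH3:3])[O:2][CH:7]=[O:6]>>Fc1ccccc1[CH:5]=[CH2:3].[O:2]=[CH:7][OH:6]`

As drawn, from left to right, either reaction is an ester pyrolysis (syn elimination of an acid from a carboxylic or carbonic ester).

The 3-fluorophenyl member and the 2-fluorophenyl member share the whole reacting end. Each starts from a formate ester: C5 carries a methyl group, a fluorinated benzene ring and the ester oxygen O2, and O2 is joined to the formyl carbon C7, whose carbonyl oxygen is O6. C3 is the methyl carbon, and H3 is one of its hydrogens. In both reactions one bond forms, H3-O6, and two break, H3-C3 and C5-O2. C3-C5 rises to a double bond, O2-C7 rises to a double bond, and C7-O6 drops to a single bond. At the transition state the reacting atoms C3, H3, O6, C7, O2 and C5 form a ring of six atoms. The one thing changed is the place of the fluorine on the benzene ring attached to C5. In the 2-fluorophenyl member it stands on the ring carbon next to the one bonded to C5; in the 3-fluorophenyl member it stands one ring carbon along from there. Either way, the fluorine sits off the reacting atoms and off their direct neighbours. Each member gives formic acid and a fluorostyrene that keeps its fluorine where it stood.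

Each structure is the one optimised in the gas phase, and the solvent model is laid on it by a single point; the two barriers have one kind of zero: the reactant at its lowest located minimum; electronic energy and the level B3LYP-D3(BJ)/def2-SVP hold for every barrier here; gaps of 1.0 kcal/mol or less are left uncalled. In the gas phase one finds a barrier of 43.6 kcal/mol for the 3-fluorophenyl member and of 43.5 kcal/mol for the 2-fluorophenyl member; at 0.1 kcal/mol apart the two are too close to call. The 3-fluorophenyl member comes to a barrier of 42.0 kcal/mol in a conductor-like polarizable continuum model of acetonitrile, the 2-fluorophenyl member to one of 40.8 kcal/mol; the gap is 1.2 kcal/mol, and the lower barrier is the 2-fluorophenyl member's. With the change of medium the 3-fluorophenyl member's barrier moves by -1.6 kcal/mol and the 2-fluorophenyl member's by -2.7 kcal/mol: the gap (the 2-fluorophenyl member's barrier less the 3-fluorophenyl member's) goes from -0.1 kcal/mol to -1.2 kcal/mol and so moves by 1.1 kcal/mol. For the 157 pairs counted in this class, which 169 reactions make up, a barrier's move has a median size of 0.6 kcal/mol, a gap's move one of 0.6 kcal/mol, and eight of ten gaps move by no more than 1.4 kcal/mol; among the 105 pairs with a called gap in the gas phase the order is the same in the conductor-like model of acetonitrile for 99, the other way round for none and too close to call for 6; this pair is among those counted. Should a further pair of this class come up, what the gap is in the gas phase serves as the estimate in the conductor-like model of acetonitrile, and 1.4 kcal/mol is what eight of ten keep within; against a gap's 0.6 kcal/mol, a barrier's own median move is 0.6 kcal/mol: no more; these numbers leave aside how near the continuum model comes to the truth. This pair's own move of the gap, 1.1 kcal/mol, lies within the 1.4 kcal/mol of eight in ten; in the gas phase the two are too close to call; in the conductor-like model of acetonitrile the 2-fluorophenyl member has the lower barrier.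

How often such an estimate holds was counted on some computed cases of the class; for further cases it may hold less often.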